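The bonds to be made and broken are read from the labels of the reaction as drawn, `CC(C)(C)[S@@:6](=[O:4])[S:2][CH2:3]c1ccc(Cl)cc1>>CC(C)(C)[S:6][OH:4].Clc1ccc([CH:3]=[S:2])cc1`: H3-O4 forms, while H3-C3 and S2-S6 break. As drawn, from left to right, this step is a syn elimination of a thiosulfinate over five centres, giving a thiocarbonyl compound and a sulfenic acid. The reactant is a neutral molecule in which two sulfur atoms are bonded to each other. S6 has three partners: a carbon bearing three methyl groups, O4 through a drawn double bond, and S2. The drawing gives S6 a defined configuration. S2 links S6 to C3, a methylene carbon that bears H3, a second hydrogen and a benzene ring with chlorine para to C3. O4 carries no hydrogen in the reactant. H3 passes from C3 to O4, and the atoms H3, C3, S2, S6 and O4 make up the five-membered ring of the transition state. C3-S2 rises to a double bond. S6-O4 drops to a single bond. Two neutral molecules stand on the product side, and the two sulfur atoms end up in different ones. In the sulfenic acid, S6 has two neighbours, the carbon bearing the three methyl groups and O4, and its drawn configuration is gone. O4 is now a hydroxyl oxygen bearing the former H3. In the thiocarbonyl compound, C3 bears one hydrogen and the chlorinated ring and is doubly bonded to S2. S2 is a terminal atom there, with C3 as its one neighbour.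

Both levels are run on one set of geometries, from B3LYP-D3(BJ)/def2-SVP; all energies are electronic energies in the gas phase; each reaction energy is taken between the separate, relaxed molecules of the two sides. At B3LYP/def2-SVP this step's reaction energy is 5.0 kcal/mol; at B3LYP-D3(BJ)/def2-SVP it is 13.8 kcal/mol, a shift of +8.8 kcal/mol. Among the 96 steps counted for this class, the median shift is +7.7 kcal/mol, with eight of ten between +6.2 kcal/mol and +8.9 kcal/mol; this step is among those counted and lies inside that span. On a further step of the class, add 7.7 kcal/mol to the value at B3LYP/def2-SVP, and the result estimates that step's reaction energy at B3LYP-D3(BJ)/def2-SVP, with a margin of 1.5 kcal/mol, that span's farthest reach from its median; the margin is on the shift between the two levels alone, not on how accurate either level is. Worked on this step, 5.0 kcal/mol plus 7.7 kcal/mol makes 12.7 kcal/mol; at B3LYP-D3(BJ)/def2-SVP the calculation gives 13.8 kcal/mol; the two values lie 1.1 kcal/mol apart, inside the margin; if the 7.7 kcal/mol is left out, the gap comes to 8.8 kcal/mol.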